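The question is which bonds change in the step `Fc1cc(F)cc([CH2:3][OH:5])c1.C[C:7](C(F)(F)F)=[O:8]>>Fc1cc(F)cc([CH:3]=[O:5])c1.C[C@@H:7](C(F)(F)F)[OH:8]`, how high its barrier is, and where that barrier stands among the steps of its class.

In the alcohol `[OH:5][CH2:3]c1cc(F)cc(F)c1`, C3 is a benzylic carbon: it carries the hydroxyl oxygen O5, the hydrogen H3, one further hydrogen and a benzene ring, and O5 carries H5. The ring bears two fluorine atoms, each meta to the ring carbon joined to C3. In the ketone `C[C:7](=[O:8])C(F)(F)F`, C7 carries a methyl group and a trifluoromethyl group and is doubly bonded to O8.

The step drawn here, read from left to right, is an uncatalysed transfer of two hydrogens from an alcohol to a carbonyl group.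

The two hydrogens in question are H3 and H5. H3 moves from carbon to carbon: H3-C3 breaks and H3-C7 forms. H5 moves from oxygen to oxygen: O5-H5 breaks and H5-O8 forms. Between the heavy atoms, C3-O5 rises to a double bond and C7-O8 drops to a single bond. No bond of the ring, the methyl group or the trifluoromethyl group changes, and the further hydrogen stays on C3.

The aldehyde `[O:5]=[CH:3]c1cc(F)cc(F)c1` has its new carbonyl group at C3, which now bears the ring and one hydrogen. In the new alcohol `C[C@H:7]([OH:8])C(F)(F)F`, C7 bears four different groups, namely the methyl group, the trifluoromethyl group, the former H3 and the hydroxyl oxygen O8. It is a stereocentre, drawn as one enantiomer.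

Electronic energies in the gas phase, barriers from the separated molecules; both levels on geometries from B3LYP-D3(BJ)/def2-SVP.

This step's barrier is 15.4 kcal/mol at B3LYP-D3(BJ)/def2-SVP and 25.7 kcal/mol at ωB97M-V/def2-TZVP: it moves by +10.3 kcal/mol.

Over 38 steps of the class, computed alike, that change has a median of +9.0 kcal/mol; its middle eight tenths run from +8.6 kcal/mol to +10.0 kcal/mol: this step lies over the upper end of that span.

What to allow for on a next step of this class computed alike: 1.0 kcal/mol around the barrier at B3LYP-D3(BJ)/def2-SVP with the class's median added, as in eight of ten or more of these steps.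

For this step the sum did not come within the allowance: 24.4 kcal/mol, 1.3 kcal/mol from its barrier at ωB97M-V/def2-TZVP.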